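I take the step as drawn: `C=C/C=C/[c:4]1o[cH:1][cH:3][cH:5]1.c1coc([CH:8]=[O:2])n1>>C=C/C=C/[C@:4]12O[C@H:1]([CH:3]=[CH:5]1)[C@H:8](c1ncco1)[O:2]2`. The forecaster thought straight away of the furan ring, which would have to give up its stabilization. The step drawn here, read from left to right, is a hetero-Diels-Alder reaction of a diene with a heterodienophile. Partner A is `C=C/C=C/[c:4]1[cH:5][cH:3][cH:1]o1`, which bears C1, C3, C4 and C5, and partner B is `[O:2]=[CH:8]c1ncco1`, which bears O2 and C8.

I read the atoms one at a time. C1 is the unsubstituted ring carbon beside the furan oxygen. C4 is the other carbon beside that oxygen, and it carries the dienyl chain. C8 is the carbonyl carbon on the oxazole ring. O2 is its oxygen. Two bonds form: C1-C8 and C4-O2. C8-O2 drops to a single bond. In the old furan ring, C1-C3 and C5-C4 drop to single bonds, and C3-C5 rises to a double bond. That much I can commit to from the drawing.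

Now the forecast. The forecaster reasoned that a carbonyl group would be a poor dienophile. It reasoned that the carbon-oxygen double bond would be strong and, mistakenly, that the new carbon-oxygen single bond would pay back less than a carbon-carbon bond, when in fact such single bonds are of similar strength. On that reasoning, both costs, added to the loss in the furan ring, should push the barrier up. From these costs the forecaster inferred a value for the barrier.

The lengths came next. The forecaster expected the oxazole ring on C8 to polarize the carbonyl group and help C1 attack C8. It expected the dienyl chain to support positive character at C4 as C1 committed. The forecaster pictured a strongly uneven saddle point, with C1-C8 advanced. It expected C4-O2 to stay much longer, since C4 would be a substituted carbon and O2 a hard oxygen.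

Then the position on the path. The forecaster assumed that the reaction would be roughly thermoneutral or uphill. It concluded that the transition state should sit near the middle of the path.

I turn to the calculation, and the height comes first. The setting, unless another is named: electronic energy with zero-point energy, ωB97M-V/def2-TZVP//B3LYP-D3(BJ)/def2-SVP, the gas phase, with a barrier measured from the separated molecules. I split the climb into what the partners pay and what they get back. The 34.4 kcal/mol of electronic energy to distort partner A, the 24.0 kcal/mol of electronic energy to distort partner B and the electronic interaction energy of -34.7 kcal/mol between them add up to the barrier of 23.7 kcal/mol in electronic energy above the separated molecules at B3LYP-D3(BJ)/def2-SVP in the gas phase. Next I ask how the height depends on the method. With the saddle point and the minima on both sides kept as optimised at B3LYP-D3(BJ)/def2-SVP, the barrier in electronic energy with zero-point energy above the separated molecules in the gas phase comes to 24.9 kcal/mol at B3LYP-D3(BJ)/def2-SVP, 30.6 kcal/mol at B3LYP/6-31G(d), 24.5 kcal/mol at ωB97X-D/6-311+G(d,p), 23.8 kcal/mol at ωB97X-D/def2-SVP and 22.3 kcal/mol at ωB97M-V/def2-TZVP. The blind forecast of 28.0 kcal/mol for the barrier in electronic energy with zero-point energy above the separated molecules at ωB97M-V/def2-TZVP//B3LYP-D3(BJ)/def2-SVP in the gas phase proved 5.7 kcal/mol too high.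

Now the geometry of the saddle point. I begin with the new carbon-carbon bond, and the optimised structure has a C1-C8 distance of 1.77 Å at the transition state. The forecast of 2.05 Å for C1-C8 proved 0.28 Å too long. The path goes on to a C1-C8 distance of 1.59 Å at the product end of the path.

The new carbon-oxygen bond is my next stop, and here the saddle point has a C4-O2 distance of 1.98 Å at the transition state. The forecast of 2.35 Å for C4-O2 proved 0.37 Å too long. Then comes a C4-O2 distance of 1.47 Å at the product end of the path.

I look at the frontier orbitals next. The gap from the HOMO of partner A to the LUMO of partner B at B3LYP-D3(BJ)/def2-SVP, 3.2 eV, is smaller than the gap from the HOMO of partner B to the LUMO of partner A at B3LYP-D3(BJ)/def2-SVP, 6.1 eV.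

Electrons and bonds remain. The bond orders are of Wiberg's kind, in the IAO basis and the charges are IAO charges, at B3LYP-D3(BJ)/def2-SVP. Partner A has given up 0.36 e of charge at the transition state, and partner B has taken up 0.36 e of charge at the transition state.

I check the two new bonds at the saddle point and find C1-C8 with a bond order of 0.67 at the transition state and C4-O2 with a bond order of 0.38. The old ring is on the move as well, with C3-C5 with a bond order of 1.69, C1-C3 with a bond order of 1.13 and C5-C4 with a bond order of 1.16. The carbonyl group stands with C8-O2 with a bond order of 1.26.

How far along is all this? C1-C8 stands at 74% of its change in bond order, and C4-O2 stands at 43% of its change in bond order. The two forming bonds have made 59% of their change in bond order on average. The blind forecast that the transition state would be central holds: the saddle point is central.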